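`C[CH2:7][OH:6].Fc1cccc([N:8]=[CH2:1])c1>>C[CH:7]=[O:6].Fc1cccc([NH:8][CH3:1])c1`

`C[CH2:7][OH:6].CC(C)[N:8]=[CH2:1]>>C[CH:7]=[O:6].CC(C)[NH:8][CH3:1]`

As drawn, from left to right, either reaction is an uncatalysed transfer of two hydrogens from an alcohol to an imine.

The single change between the two structures is the group on N8 of the imine: the 3-fluorophenyl member has a benzene ring there, with fluorine meta to the ring carbon bonded to N8, and the isopropyl member has an isopropyl group, bonded through its central carbon. Everything else in the two drawings is the same. The alcohol in each reaction is ethanol: C7 is the carbon that bears O6, O6 carries H6, and C7 carries H7 among its hydrogens. The imine has a methylene end, C1, double-bonded to N8. H7-C1 forms and H6-N8 forms, so each end of the imine takes one hydrogen. H7-C7 breaks and O6-H6 breaks, so the alcohol gives up those two hydrogens. C7-O6 rises to a double bond and C1-N8 drops to a single bond. The changed group sits directly on a reacting atom: N8 takes on H6 and keeps that group from start to finish. In the 3-fluorophenyl member the fluorine stands on the ring, on no bond that changes. The products are acetaldehyde, which holds C7 and O6, and a secondary amine in which N8 carries the former H6, the methyl group built on C1, and the group that differs.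

The kind of energy and the medium stay the same throughout: electronic energy, in the gas phase; both levels are asked on one set of geometries, optimised at B3LYP-D3(BJ)/def2-SVP; both members' barriers are counted from the separated molecules; two barriers that lie 1.0 kcal/mol or less apart count as too close to call.

At B3LYP-D3(BJ)/def2-SVP the calculation gives 15.7 kcal/mol for the 3-fluorophenyl member and 17.3 kcal/mol for the isopropyl member; between the two lies a gap of 1.6 kcal/mol, the 3-fluorophenyl member being the lower.

At ωB97M-V/def2-TZVP, the 3-fluorophenyl member has a barrier of 27.0 kcal/mol and the isopropyl member one of 28.7 kcal/mol; between the two lies a gap of 1.7 kcal/mol, the 3-fluorophenyl member being the lower.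

With the change of level the 3-fluorophenyl member's barrier moves by +11.3 kcal/mol and the isopropyl member's by +11.4 kcal/mol; taken as the isopropyl member's barrier less the 3-fluorophenyl member's, the gap is +1.6 kcal/mol at B3LYP-D3(BJ)/def2-SVP and +1.7 kcal/mol at ωB97M-V/def2-TZVP, a move of 0.1 kcal/mol.

Across 166 counted pairs of 154 reactions in this class, by size, the median move is 10.8 kcal/mol for a barrier and 0.4 kcal/mol for a gap, and eight gaps of ten move by 0.7 kcal/mol or less; counted over the 95 pairs whose gap is called at B3LYP-D3(BJ)/def2-SVP: the same order at ωB97M-V/def2-TZVP in 77, the other order in none, too close to call in 18; this pair is among those counted.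

With a further pair of the class in view, the gap at ωB97M-V/def2-TZVP is usually found within 0.7 kcal/mol of the gap at B3LYP-D3(BJ)/def2-SVP; a single barrier is another matter: its median move, 10.8 kcal/mol, is at least twice the gap's, 0.4 kcal/mol; how true either level is lies outside these numbers.

This pair's own move of the gap, 0.1 kcal/mol, lies within the 0.7 kcal/mol of eight in ten; the pair's order holds: the 3-fluorophenyl member has the lower barrier at B3LYP-D3(BJ)/def2-SVP and at ωB97M-V/def2-TZVP.

How often such an estimate holds was counted on some computed cases of the class; for further cases it may hold less often.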